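Start with the bonds that have to be made and broken, named by their labels in this reaction: `O=C1CC[N+:3](=[CH2:4])[N-:1]1.CS[C:6]#[CH:9]>>CS[C:6]1=[CH:9][N:1]2C(=O)CC[N:3]2[CH2:4]1`. The step drawn here, read from left to right, is a 1,3-dipolar cycloaddition of an azomethine imine to an alkyne. What do you have on the left? One molecule is a five-membered ring in which N1 and N3 are bonded to each other. N1 bears the negative formal charge and is bonded to the carbonyl carbon. N3 bears the positive formal charge and carries C4, a methylene end outside the ring, by a double bond. The other molecule is a terminal alkyne: C6 bears a methylthio group and C9 bears a hydrogen. Which bonds are made? C4-C6 forms and N1-C9 forms. Which are broken? No bond is lost outright; N3-C4 drops to a single bond and C6-C9 drops to a double bond. What is new in the product? You get a second five-membered ring of N1, C9, C6, C4 and N3, fused to the first ring through both nitrogens, and neither nitrogen bears a formal charge now. On geometries from B3LYP-D3(BJ)/def2-SVP throughout: electronic energies in the gas phase, with barriers from the separated molecules. From B3LYP-D3(BJ)/def2-SVP to ωB97M-V/def2-TZVP this step's barrier goes from 3.0 kcal/mol to 6.9 kcal/mol: by +3.9 kcal/mol. The moves of 392 steps computed alike in its class have the median +5.2 kcal/mol; between +4.0 kcal/mol and +6.7 kcal/mol fall eight of ten moves: this step lies under the lower end of that span. Take the barrier at B3LYP-D3(BJ)/def2-SVP of a next step computed alike and add the median of its class; the barrier at ωB97M-V/def2-TZVP should lie within 1.5 kcal/mol of that: the sum lay that near in eight of ten or more of the steps counted. The bare distance between this step's two barriers is 3.9 kcal/mol; after the median is added the sum, 8.2 kcal/mol, stands 1.3 kcal/mol away, within the allowance; that allowance is the span's longer side from the median: a step can lie beyond the end nearer the median and within the allowance. This step is itself among the 392 steps counted.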